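How high is the barrier for this step, and what exactly does that number mean?

Start with the drawing: `[BH3-:7][NH3+:5].C/[N:4]=[CH:6]/CC1CCC1>>[BH2:7][NH2:5].C[NH:4][CH2:6]CC1CCC1`. On the left, boron B7 and nitrogen N5 are bonded to each other. B7 carries H7 among its hydrogens, and N5 carries H5 among its hydrogens. The imine carbon C6 bears one hydrogen and a methylene group. Beyond that methylene group lies a ring of four carbons. The imine nitrogen N4 bears a methyl group.

Now follow the hydrogens. H5 goes from N5 to N4, and H7 goes from B7 to C6. H5-N4 and H7-C6 form, H5-N5 and B7-H7 break, and C6-N4 drops to a single bond.

The step drawn here, read from left to right, is a transfer of two hydrogens from an amine borane to an imine.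

The forecaster reasoned that the hydrogens on boron would be hydridic and those on nitrogen acidic. It expected them to suit the imine carbon and nitrogen. The forecaster argued that breaking two bonds and forming two in one step would still cost energy. Hydrogens polarised in that sense should ease the cost. For the balance of the step, the forecaster thought that losing two hydrogens would be about neutral for the amine borane. It expected saturating the carbon-nitrogen double bond to release energy. The whole step should then end below the separated reactants.

A number needs a convention: the level is ωB97M-V/def2-TZVP//B3LYP-D3(BJ)/def2-SVP in the gas phase and the energies are given in electronic energy, unless something else is named; a barrier is counted from the separated molecules. On that footing, the calculation finds a barrier of 11.6 kcal/mol in electronic energy above the separated molecules at ωB97M-V/def2-TZVP//B3LYP-D3(BJ)/def2-SVP in the gas phase. On the height itself, the blind forecast of 23.0 kcal/mol for the barrier in electronic energy above the separated molecules at ωB97M-V/def2-TZVP//B3LYP-D3(BJ)/def2-SVP in the gas phase was 11.4 kcal/mol too high.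

The same saddle point can carry other numbers. Side by side, the barrier in electronic energy above the separated molecules in the gas phase, always with the saddle point and the minima on both sides as optimised at B3LYP-D3(BJ)/def2-SVP, comes to 4.6 kcal/mol at B3LYP-D3(BJ)/def2-SVP, 5.8 kcal/mol at PBE0-D3(BJ)/def2-TZVP, 6.3 kcal/mol at ωB97X-D/def2-SVP and 11.6 kcal/mol at ωB97M-V/def2-TZVP. Take two of them one at a time. Set against B3LYP-D3(BJ)/def2-SVP, PBE0-D3(BJ)/def2-TZVP//B3LYP-D3(BJ)/def2-SVP raises the barrier, counted from the separated molecules, by 1.2 kcal/mol, both in electronic energy in the gas phase. Set against B3LYP-D3(BJ)/def2-SVP, ωB97X-D/def2-SVP//B3LYP-D3(BJ)/def2-SVP raises the barrier, counted from the separated molecules, by 1.7 kcal/mol, both in electronic energy in the gas phase.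

Now to where the step leads. The path has a reaction energy in electronic energy between the minima at the two ends of the path at ωB97M-V/def2-TZVP//B3LYP-D3(BJ)/def2-SVP in the gas phase that comes to -19.0 kcal/mol. It also has a reaction energy in electronic energy between the minima at the two ends of the path at B3LYP-D3(BJ)/def2-SVP in the gas phase that comes to -16.3 kcal/mol. The step shows a reaction energy in electronic energy between the separate, relaxed molecules of the two sides at ωB97M-V/def2-TZVP//B3LYP-D3(BJ)/def2-SVP in the gas phase that comes to -27.3 kcal/mol. The blind forecast of -22.0 kcal/mol for the reaction energy in electronic energy between the separate, relaxed molecules of the two sides at ωB97M-V/def2-TZVP//B3LYP-D3(BJ)/def2-SVP in the gas phase was 5.3 kcal/mol too high.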